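`CC(=O)O/[CH:6]=[CH:4]\[CH:5]=[CH2:2].C[C:8]#[C:9]C#N>>CC(=O)O[C@@H:6]1[CH:4]=[CH:5][CH2:2][C:8](C)=[C:9]1C#N`

`CO/[CH:6]=[CH:4]\[CH:5]=[CH2:2].C[C:8]#[C:9]C#N>>CO[C@H:6]1[CH:4]=[CH:5][CH2:2][C:8](C)=[C:9]1C#N`

The two reactions drawn here belong to one class: read from left to right, each is a Diels-Alder reaction with an alkyne as the dienophile.

The single change between the two structures is the group on C6: the acetoxy member has an acetoxy group there and the methoxy member a methoxy group, each bound to C6 through an oxygen atom. In both members C6 is one end of a conjugated diene, the chain C6, C4, C5, C2, and the other end, C2, is a methylene carbon. The partner is the same alkyne in both reactions, with a methyl group on C8 and a cyano group on C9. Two bonds form, C2-C8 and C6-C9, and they close the ring. C2-C5 drops to a single bond, C4-C6 drops to a single bond, and C5-C4 rises to a double bond. C8-C9, a triple bond in the alkyne, is a double bond in the product. The varied group sits directly on a reacting atom: C6 gains the new bond to C9. Each product is a six-membered carbocycle with two ring double bonds, C5-C4 and C8-C9, separated on one side by the methylene carbon C2 and on the other by C6. C6 is now a stereocentre bearing the acetoxy or methoxy group, next to C9 with its cyano group, and C8 keeps the methyl group.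

Gaps of 1.0 kcal/mol or less are left uncalled; the energies in both media rest on the geometries optimised in the gas phase; for either member a barrier is the height above the separated molecules; all barriers here are electronic energies from one level, B3LYP-D3(BJ)/def2-SVP. For the acetoxy member the barrier in the gas phase is 21.2 kcal/mol, for the methoxy member it is 16.6 kcal/mol; between the two lies a gap of 4.6 kcal/mol, the methoxy member being the lower. In a conductor-like polarizable continuum model of acetonitrile the calculation gives 20.1 kcal/mol for the acetoxy member and 17.5 kcal/mol for the methoxy member: the two lie 2.6 kcal/mol apart, and the methoxy member has the lower barrier. From the gas phase to the conductor-like model of acetonitrile the acetoxy member's barrier moves by -1.1 kcal/mol and the methoxy member's by +0.9 kcal/mol; the gap between the two, counted as the methoxy member's barrier less the acetoxy member's, changes from -4.6 kcal/mol to -2.6 kcal/mol, by 2.0 kcal/mol. For the 89 pairs counted in this class, which 121 reactions make up, 0.9 kcal/mol is the median size of a barrier's move and 0.4 kcal/mol that of a gap's; eight of ten gaps move by 0.9 kcal/mol or less; of the 55 pairs whose gap is called in the gas phase, the order in the conductor-like model of acetonitrile is the same in 51, the reverse in none and too close to call in 4; the count takes in this pair too. Should a further pair of this class come up, the gap in the gas phase carries over to the conductor-like model of acetonitrile as it is, within 0.9 kcal/mol in eight cases of ten; a single barrier is another matter: its median move, 0.9 kcal/mol, is at least twice the gap's, 0.4 kcal/mol; these numbers are on the change of medium alone, not on how true the continuum model is. Here the gap moves by 2.0 kcal/mol, which is beyond the allowance of 0.9 kcal/mol; and the order stands: the lower barrier is the methoxy member's in the gas phase and in the conductor-like model of acetonitrile.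

How often such an estimate holds was counted on some computed cases of the class; for further cases it may hold less often.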